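`C[C:3](C[C@H:6](C)[C:8](C)=O)=[O:5]`

Four atoms make up the ring at the saddle point: C3, O5, C8 and C6. The step as drawn: `C[C:3](C[C@H:6](C)[C:8](C)=O)=[O:5]>>C[C@@:3]1([O:5][C:8](C)=O)C[C@@H:6]1C`. In this step a carbon-carbon bond forms, a carbon-oxygen bond forms, a carbon-carbon bond breaks and a carbon-oxygen double bond becomes a single bond; the steps of its class, steps that start from one molecule, taken from two public data sets and computed anew, all share this pattern of bonds between the same elements. In the steps of one class the same bonds change and the same ones share an atom; the members have at most 10 non-hydrogen atoms.

The reactant is an open-chain diketone, its two carbonyl groups on a chain of six carbons. C3 is one carbonyl carbon: it bears a methyl group, carries O5 as its carbonyl oxygen, and is tied through a methylene carbon to C6. C6 is a stereocentre with a hydrogen and a methyl group, and it is bonded directly to C8. C8 is the other carbonyl carbon, with a methyl group and an oxygen of its own. C6-C8 breaks, which detaches the acetyl unit from C6. C6-C3 forms. C8-O5 forms, and C3-O5 drops to a single bond. The product is a cyclopropyl acetate. Its new three-membered carbon ring holds C3, the methylene carbon and C6. C3 now bears a methyl group and the ester oxygen O5, and it is a new stereocentre. C8 is now the carbonyl carbon of the ester, bonded to O5, its methyl group and its own oxygen.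

B3LYP-D3(BJ)/def2-SVP, gas phase, for energies, geometries and harmonic frequencies alike; in this class one molecule passes through the saddle point, and both barriers count from the minimum at the reactant end of the path. No vibration is ever at rest; what all of them keep at absolute zero is the zero-point energy, and its change enters the barrier. This step has an electronic barrier of 76.3 kcal/mol; with zero-point energy it stands at 74.5 kcal/mol: a correction of -1.8 kcal/mol. Counted over 118 of the class's steps, the correction has a median of -2.3 kcal/mol; the middle four fifths reach from -3.8 kcal/mol to -1.5 kcal/mol; the step told here lies inside that range. To estimate a further step of this class, take 2.3 kcal/mol off its electronic barrier and expect to be within 1.5 kcal/mol, as for at least four in five counted steps. On this step the rule predicts 74.0 kcal/mol, the calculation finds 74.5 kcal/mol, 0.5 kcal/mol away, inside the margin.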